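The question is which bonds change in the step `COC(=O)[C:2](C)=[N+:4]=[N-:6].N#C[C:5]#[CH:7]>>COC(=O)[C@@:2]1(C)[N:4]=[N:6][C:5](C#N)=[CH:7]1`, and how high its barrier comes out.

The ring of atoms in which the bonds change has five members at the saddle point: C2, N4 and N6 from one molecule, C5 and C7 from the other. The calculation describes the ester carbonyl group at this saddle point as s-trans to the reacting C2-N4 double bond.

The structures say what each atom brings. In the diazo compound `COC(=O)[C:2](C)=[N+:4]=[N-:6]`, C2 carries a methyl group and the ester group and is doubly bonded to N4. N4 bears the formal positive charge and is doubly bonded to the terminal N6, which bears the formal negative charge. The alkyne `[CH:7]#[C:5]C#N` has a triple bond between C5 and C7; C5 carries the cyano group and C7 carries the hydrogen.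

The chain C2, N4, N6 has two ends, and the triple bond has two ends. C2 is joined to C7 and N6 is joined to C5, so two new bonds form in this one step: C2-C7 and N6-C5. This pairing places the cyano-bearing carbon next to nitrogen and the hydrogen-bearing carbon next to C2. C2-N4 drops to a single bond, and C7-C5 drops to a double bond. N4-N6 is drawn as a double bond on both sides of the arrow.

The product `COC(=O)[C@:2]1(C)[CH:7]=[C:5](C#N)[N:6]=[N:4]1` bears no formal charges. Its ring runs from C2 through N4, N6, C5 and C7 back to C2. C2 now has four single bonds, to the methyl group, the ester group, N4 and C7, and it is a stereocentre.

Now to the height of this step.

Energies are electronic, at B3LYP-D3(BJ)/def2-SVP; the barrier is counted from the complex of the two partners; each number in a solvent rests on single points at the gas-phase geometries and is set against the gas phase; 0.5 kcal/mol or less counts as about the same.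

The calculation gives this ring closure a barrier of 17.9 kcal/mol in the gas phase.

For acetonitrile, the conductor-like model lowers the barrier by 3.3 kcal/mol; SMD lowers it by 4.5 kcal/mol.

For toluene, the conductor-like model lowers the barrier by 1.7 kcal/mol; SMD lowers it by 2.2 kcal/mol.

In the conductor-like model the barrier comes out 1.6 kcal/mol lower in acetonitrile than in toluene.

By charge is meant the IAO charge.

The labelled atoms are the carbon C2 with its methyl and ester groups, the nitrogens N4 and N6, and the alkyne carbons C5 and C7; at them C2-C7 and N6-C5 form, C2-N4 drops to a single bond, C7-C5 drops to a double bond, and N4-N6 is drawn double on both sides.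

Signs aside, the labelled atoms bear 0.16 e less charge at the transition state than at the reactant end of the path.

Of every 100 steps computed alike whose labelled atoms bear over 0.10 e less charge, signs aside, at the transition state, acetonitrile in the conductor-like model lowers the barrier in 31, leaves it about the same in 36 and raises it in 33: this step is one of the 31 with the lower barrier; in SMD acetonitrile lowers this step's barrier.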